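The starting molecule `CO[C:8](=O)[C@:2]1(C)[CH:6]=[CH:9][C:4](c2cccnc2)=[CH:7]1` is built on a five-membered carbon ring. One ring carbon, C2, is quaternary: it carries a methyl group and the ester group, whose carbonyl carbon is C8. The ring neighbours of C2 are C6 and C7, and each of them carries one hydrogen. C6 is double-bonded to C9, and C7 is double-bonded to C4. C4 carries the pyridyl ring and is joined to C9 by a single bond. C7 is therefore bonded directly to the pyridyl-bearing carbon, whereas C6 reaches it through C9.

The ester group can leave C2 for either neighbour, and C8-C2 breaks in both directions. The methyl group stays on C2 and the pyridyl ring stays on C4. The shift to the remote carbon is the reaction `CO[C:8](=O)[C@:2]1(C)[CH:6]=[CH:9][C:4](c2cccnc2)=[CH:7]1>>CO[C:8](=O)[C@H:6]1[C:2](C)=[CH:7][C:4](c2cccnc2)=[CH:9]1`. Here C8-C6 forms; C6-C9 drops to a single bond and C4-C7 drops to a single bond; C2-C7 rises to a double bond and C9-C4 rises to a double bond. The shift towards the group is the reaction `CO[C:8](=O)[C@:2]1(C)[CH:6]=[CH:9][C:4](c2cccnc2)=[CH:7]1>>CO[C:8](=O)[C@@H:7]1[C:2](C)=[CH:6][CH:9]=[C:4]1c1cccnc1`. Here C8-C7 forms; C7-C4 drops to a single bond and C9-C6 drops to a single bond; C2-C6 rises to a double bond and C4-C9 rises to a double bond.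

From the structures alone, the forecaster reasoned that each transition state would hold C8 bound partly to C2 and partly to the arriving carbon. The forecaster pictured the three remaining ring carbons as an allyl-like fragment that would need stabilising. That fragment would be C6, C9 and C4 on the shift towards the group, with C4 at its end. It would be C7, C4 and C9 on the shift to the remote carbon, with C4 in its middle. The forecaster argued that an aryl ring should stabilise such a fragment better from an end than from the middle. The forecaster expected some cost from placing the arriving ester beside the pyridyl-bearing carbon, and it judged that the electronic effect would outweigh that cost. The forecaster judged that the shift towards the group would have the lower barrier, and it guessed a figure for the gap between the two paths.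

For the energies, the level is ωB97M-V/def2-TZVP//B3LYP-D3(BJ)/def2-SVP in the gas phase and the energies are given in electronic energy, unless something else is named; a barrier is counted from the reactant at its lowest located minimum. The blind forecast that the shift towards the group path would have the lower barrier holds: the barrier in electronic energy above the reactant at its lowest located minimum at ωB97M-V/def2-TZVP//B3LYP-D3(BJ)/def2-SVP in the gas phase on the shift towards the group path, 29.6 kcal/mol, is lower than that on the shift to the remote carbon path, 30.8 kcal/mol. As for the size of the gap, the blind forecast of 2.0 kcal/mol for the gap by which the shift towards the group path would lie below the other, both barriers taken in electronic energy above the reactant at its lowest located minimum at ωB97M-V/def2-TZVP//B3LYP-D3(BJ)/def2-SVP in the gas phase, came out 0.8 kcal/mol too large, which counts as a hit. In the calculation, the barrier in electronic energy above the reactant at its lowest located minimum at ωB97M-V/def2-TZVP//B3LYP-D3(BJ)/def2-SVP in the gas phase of the shift towards the group path lies 1.2 kcal/mol below that of the shift to the remote carbon path. The shift towards the group path is favoured over the shift to the remote carbon path, of the paths computed.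

The saddle points themselves come next. Charges are IAO charges and bond orders are Wiberg bond orders in the IAO basis, at B3LYP-D3(BJ)/def2-SVP. The transition state is central in both paths. For the new bond to the migrating carbon, C8-C6 stands at 44% of its change in bond order at the transition state of the shift to the remote carbon path, while C8-C7 stands at 46% of its change in bond order at the transition state of the shift towards the group path. The two paths are about the same in the share of its change in bond order that C8-C2 has made, the charge on C8 and the charge on C2, all at the transition state.

The two paths end in different products, `COC(=O)[C@@H]1C=C(c2cccnc2)C=C1C` and `COC(=O)[C@@H]1C(C)=CC=C1c1cccnc1`. The reaction energy in electronic energy between the separate, relaxed molecules of the two sides at ωB97M-V/def2-TZVP//B3LYP-D3(BJ)/def2-SVP in the gas phase on the shift towards the group path, -4.3 kcal/mol, is lower than that on the shift to the remote carbon path, -3.2 kcal/mol. A second pair of barriers belongs to the same two saddle points. The barrier in electronic energy above the reactant at its lowest located minimum at B3LYP-D3(BJ)/def2-SVP in the gas phase on the shift to the remote carbon path, 28.3 kcal/mol, is higher than that on the shift towards the group path, 26.6 kcal/mol.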